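What does exchanging one ring substituent do to the barrier when a dimethylboryl group moves to the adjacent carbon of a five-membered ring?

Start from the cyanomethyl member: `C[B:8](C)[C@H:3]1[CH:9]=[CH:7][CH:2]=[C:6]1CC#N>>C[B:8](C)[C@@H:9]1[CH:3]=[C:6](CC#N)[CH:2]=[CH:7]1`. B8 is bonded to C3 in the reactant and to C9 in the product: B8-C9 forms and B8-C3 breaks in the same step. Around the ring, C3-C6 and C7-C2 each rise to a double bond, while C9-C7 and C2-C6 each drop to a single bond.

The cyclopropyl member is `C[B:8](C)[C@H:3]1[CH:9]=[CH:7][CH:2]=[C:6]1C1CC1`, the same molecule with a cyclopropyl group in place of the cyanomethyl group on C6. C6 forms no bond to boron and breaks none. It is bonded to C3, the atom that gives up B8, and both of its ring bonds change order. The varied group thus stands next to a carbon that loses a bond.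

Does this exchange alter the barrier, and by how much? Barriers are counted from the reactant at its lowest located minimum; unless something else is named they are given in electronic energy, in the gas phase, at ωB97M-V/def2-TZVP//B3LYP-D3(BJ)/def2-SVP. In the calculation, going from the cyclopropyl member to the cyanomethyl member raises the barrier in electronic energy above the reactant at its lowest located minimum at ωB97M-V/def2-TZVP//B3LYP-D3(BJ)/def2-SVP in the gas phase by 2.1 kcal/mol, from 3.0 kcal/mol to 5.1 kcal/mol.

How far have the reacting bonds come at the saddle point of each member? The bond orders are of Wiberg's kind, in the IAO basis and the charges are IAO charges, at B3LYP-D3(BJ)/def2-SVP. The transition state is central in both members. Look at B8-C9 and B8-C3 and at the carbons they join: the two members are about the same in the mean share of their change in bond order that the two forming and breaking bonds have made, the charge on C3, the charge on C9 and the synchronicity, all at the transition state.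

What of boron itself, the atom in transit? The charge on B8 at the transition state of the cyclopropyl member, 0.26 e, is more negative than that at the transition state of the cyanomethyl member, 0.30 e.

Where does each step end? The products are `C[B:8](C)[C@H:9]1[CH:7]=[CH:2][C:6](CC#N)=[CH:3]1` and `C[B:8](C)[C@H:9]1[CH:7]=[CH:2][C:6](C2CC2)=[CH:3]1`, each with its group on C6 and with C3 now doubly bonded to C6. The reaction energy in electronic energy between the separate, relaxed molecules of the two sides at ωB97M-V/def2-TZVP//B3LYP-D3(BJ)/def2-SVP in the gas phase for the cyclopropyl member, 0.7 kcal/mol, and that for the cyanomethyl member, 1.6 kcal/mol, are about the same.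

And the barriers from the geometry optimisation itself? The barrier in electronic energy above the reactant at its lowest located minimum at B3LYP-D3(BJ)/def2-SVP in the gas phase for the cyclopropyl member, 3.6 kcal/mol, is lower than that for the cyanomethyl member, 5.6 kcal/mol.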